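What happens to the atoms in `N#CC[N:1]=[N+:6]=[N-:7].CO[CH:5]=[CH2:3]>>CO[C@@H:5]1[N:7]=[N:6][N:1](CC#N)[CH2:3]1`, and how far does the barrier of this step depend on the kind of calculation?

Let us start with what the drawing shows at the reacting atoms. In the azide `N#CC[N:1]=[N+:6]=[N-:7]`, three nitrogens run in a chain: N1, N6, N7. N1 is the end that carries the substituent, a cyanomethyl group, which is a methylene joined to a cyano group. N6 in the middle bears a formal positive charge, and N7, the free end, bears a formal negative charge. In the alkene `[CH2:3]=[CH:5]OC`, methyl vinyl ether, C5 carries a methoxy group and one hydrogen, and C3 is a methylene end with two hydrogens.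

The step drawn here, read from left to right, is a 1,3-dipolar cycloaddition of an azide to an alkene.

Now the bonds, read from the labels. Two bonds form: N1-C3 and N7-C5. The substituted nitrogen N1 meets the methylene end C3, and the free end N7 meets C5, the carbon with the methoxy group. N1-N6 drops to a single bond, and C3-C5 drops to a single bond. N6-N7 is drawn as a double bond on both sides of the arrow. At the saddle point, the reacting atoms N1, N6, N7, C5 and C3 form a ring of five atoms. The cyano group and the methyl group of the ether carry no bond change.

The product `CO[C@H:5]1[CH2:3][N:1](CC#N)[N:6]=[N:7]1` is a neutral five-membered ring of three nitrogens and two carbons, drawn with a defined stereocentre. In it, N1 bears the cyanomethyl group and the new bond to C3, while C5 bears the methoxy group, one hydrogen and the new bond to N7.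

On geometries from B3LYP-D3(BJ)/def2-SVP throughout: electronic energies in the gas phase, with barriers from the separated molecules. Between B3LYP/def2-SVP and B3LYP-D3(BJ)/def2-SVP this step's barrier moves by -5.7 kcal/mol: from 21.6 kcal/mol to 15.9 kcal/mol. The 443 steps of its class computed alike show -7.8 kcal/mol in the median for that change, eight of ten between -9.4 kcal/mol and -6.3 kcal/mol: this step lies over the upper end of that span. For a next step of this class computed alike: add the class's median to the barrier at B3LYP/def2-SVP and allow for 1.6 kcal/mol: so near the sum came to the barrier at B3LYP-D3(BJ)/def2-SVP in eight of ten or more of these steps. Held against this step: the sum, 13.8 kcal/mol, lies 2.1 kcal/mol from the barrier at B3LYP-D3(BJ)/def2-SVP, 15.9 kcal/mol: outside the allowance.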